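`C[C:9](=[CH2:4])[CH-:2][N+:6](c1ccc(C#N)cc1)=[CH2:5]>>C[C:9]1=[CH:2][N:6](c2ccc(C#N)cc2)[CH2:5][CH2:4]1`

`C[C:9](=[CH2:4])[CH-:2][N+:6](c1ccc([N+](=O)[O-])cc1)=[CH2:5]>>C[C:9]1=[CH:2][N:6](c2ccc([N+](=O)[O-])cc2)[CH2:5][CH2:4]1`

Taken from left to right as drawn, each of the two reactions is a 1,5-electrocyclisation of a C-vinyl azomethine ylide.

The same five atoms take part in both the 4-cyanophenyl member and the 4-nitrophenyl member. On the left-hand side they form an open chain, C4, C9, C2, N6, C5, with a methylene end at each terminus: C4 is doubly bonded to C9, which carries a methyl group, and C5 is doubly bonded to N6. C2 lies between C9 and N6 and bears a formal negative charge, while N6 bears a formal positive charge. The right-hand side of each reaction is a five-membered ring containing one nitrogen atom. Its new bond is C5-C4, which joins the two methylene ends and closes the ring. C2-C9 rises to a double bond. C9-C4 drops to a single bond, and N6-C5 drops to a single bond. The formal charges on C2 and N6 are gone. The one group changed from one member to the other is the aryl group on N6: a 4-cyanophenyl group in the 4-cyanophenyl member, a 4-nitrophenyl group in the 4-nitrophenyl member. On each side of both reactions this group sits directly on N6, an atom whose bond to C5 changes. The cyano group and the nitro group themselves stand further off, on the aryl ring carbon opposite the one bonded to N6.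

Lower means further towards the negative; at 1.0 kcal/mol or less apart, two reaction energies are too close to call; the four numbers rest on the structures optimised at B3LYP-D3(BJ)/def2-SVP; right-hand side less left-hand side, taken between the reactant and the product, each at its lowest located minimum: that is either member's reaction energy; what is compared throughout is the electronic reaction energy in the gas phase.

At B3LYP/def2-SVP the reaction energy of the 4-cyanophenyl member is -49.8 kcal/mol and that of the 4-nitrophenyl member -51.1 kcal/mol; the difference comes to 1.3 kcal/mol, and the lower value belongs to the 4-nitrophenyl member.

At B3LYP-D3(BJ)/def2-SVP the 4-cyanophenyl member shows a reaction energy of -49.7 kcal/mol, the 4-nitrophenyl member one of -50.9 kcal/mol, so that the 4-nitrophenyl member lies 1.2 kcal/mol lower.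

The 4-nitrophenyl member's reaction energy less the 4-cyanophenyl member's equals the energy of an exchange on paper, in which the 4-nitrophenyl member's reaction runs forwards and the 4-cyanophenyl member's backwards.

As the level changes, the 4-cyanophenyl member's reaction energy shifts by +0.1 kcal/mol, the 4-nitrophenyl member's by +0.2 kcal/mol; the difference reads -1.3 kcal/mol at B3LYP/def2-SVP and -1.2 kcal/mol at B3LYP-D3(BJ)/def2-SVP and so changes by 0.1 kcal/mol.

The count for this class covers 154 pairs built from 112 reactions: a pair's difference changes by a median of 0.2 kcal/mol, against 0.6 kcal/mol for a reaction energy alone, both as sizes; in eight pairs out of ten the change is 0.8 kcal/mol or less; for the 129 pairs that can be ranked at B3LYP/def2-SVP, the ranking at B3LYP-D3(BJ)/def2-SVP is the same in 126, reversed in none and too close to call in 3; this pair was itself counted for the class.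

In the case of one more pair from this class, carry the difference at B3LYP/def2-SVP over unchanged; eight times out of ten the difference at B3LYP-D3(BJ)/def2-SVP lies within 0.8 kcal/mol of that; the ranking is kept in 126 of 129 ranked pairs; a difference changes by 0.2 kcal/mol in the median, a reaction energy on its own shifts by 0.6 kcal/mol: at least twice as much; the counts compare one setting with the other and give no verdict on either level.

Carried over unchanged, this pair's difference would be off by 0.1 kcal/mol, within the 0.8 kcal/mol allowed; the ranking is the same both times: the 4-nitrophenyl member lies lower at B3LYP/def2-SVP and at B3LYP-D3(BJ)/def2-SVP.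

How often such an estimate holds was counted on some computed cases of the class; for further cases it may hold less often.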